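The forecaster could see the two structures and the bonds that change, but it could see no number of the calculation. So these notes start from the same place, the step as drawn: `Clc1ccc([N:5]=[N+:2]=[N-:9])cc1.COC(=O)C[C:8]#[CH:3]>>COC(=O)C[c:8]1[n:5](-c2ccc(Cl)cc2)[n:2][n:9][cH:3]1`. As drawn, from left to right, this step is a 1,3-dipolar cycloaddition of an azide to an alkyne. Partner A is `[N-:9]=[N+:2]=[N:5]c1ccc(Cl)cc1`, which bears N2, N5 and N9, and partner B is `[CH:3]#[C:8]CC(=O)OC`, which bears C3 and C8.

Reading the drawing comes next. N5 carries the chlorophenyl ring, N2 is the middle nitrogen of the azide, and N9 is its terminal nitrogen. In partner B, C3 is the terminal alkyne carbon with its hydrogen, and C8 carries a methylene carbon that links it to the ester group. Two bonds form, N5-C8 and N9-C3. The product has a five-membered ring made of three nitrogens and two carbons. The chlorophenyl ring and the ester side chain end up on adjacent ring atoms.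

The forecaster reasoned that neither partner was strongly activated. It thought the chlorophenyl ring would pull on the electrons only weakly. It reasoned that the methylene carbon would cut the ester group off from the triple bond, so that no conjugation with the alkyne should arise. It expected the step to behave like a nearly unactivated ring closure. It also expected the aryl group on N5 and the side chain on C8 to raise the barrier a little. The forecaster guessed its barrier from those thoughts.

The forecaster expected the two forming bonds to differ in length. It reasoned that N5-C8 should be the longer one since it joined the two substituted atoms. It reasoned that N9-C3 should be the shorter one since both its atoms were terminal and N9 carried the larger coefficient of the dipole. It guessed a length for each from typical forming-bond distances. The forecaster concluded that the transition state would be central.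

Now the calculation. Along the path the bonds change in one stage, and the saddle point on the path has a single imaginary frequency of 438i cm-1.

How high is that saddle point? One convention for these notes comes in here: unless the sentence names something else, read every energy as electronic energy at B3LYP-D3(BJ)/def2-TZVP on geometries from B3LYP-D3(BJ)/def2-SVP in the gas phase and every barrier as measured from the complex of the two partners. First comes a barrier that comes to 10.1 kcal/mol in electronic energy above the separated molecules at B3LYP-D3(BJ)/def2-SVP in the gas phase. The figure to keep is a barrier that comes to 22.4 kcal/mol in electronic energy above the complex of the two partners at B3LYP-D3(BJ)/def2-TZVP//B3LYP-D3(BJ)/def2-SVP in the gas phase. The blind forecast of 26.0 kcal/mol for the barrier in electronic energy above the complex of the two partners at B3LYP-D3(BJ)/def2-TZVP//B3LYP-D3(BJ)/def2-SVP in the gas phase came out 3.6 kcal/mol too high. For the whole step, the calculation has a reaction energy that comes to -57.1 kcal/mol in electronic energy between the minima at the two ends of the path at B3LYP-D3(BJ)/def2-TZVP//B3LYP-D3(BJ)/def2-SVP in the gas phase.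

What does it cost each partner to take on its shape at the saddle point? Here the electronic distortion energy of partner A at B3LYP-D3(BJ)/def2-SVP in the gas phase, 20.4 kcal/mol, is larger than that of partner B, 8.6 kcal/mol. Against that stands an electronic interaction energy of -18.8 kcal/mol between the two distorted partners at the transition state at B3LYP-D3(BJ)/def2-SVP in the gas phase.

Next, the frontier orbitals of each partner. Partner A has the HOMO of partner A at -6.4 eV at B3LYP-D3(BJ)/def2-SVP and the LUMO of partner A at -1.3 eV at B3LYP-D3(BJ)/def2-SVP. Partner B has the HOMO of partner B at -7.5 eV at B3LYP-D3(BJ)/def2-SVP and the LUMO of partner B at 0.1 eV at B3LYP-D3(BJ)/def2-SVP. Across the pair, that gives a gap of 6.4 eV from the HOMO of partner A to the LUMO of partner B at B3LYP-D3(BJ)/def2-SVP and a gap of 6.2 eV from the HOMO of partner B to the LUMO of partner A at B3LYP-D3(BJ)/def2-SVP.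

And the forming bonds themselves? The optimised structure has N5-C8 measuring 2.25 Å at the transition state. The forecast of 2.32 Å for N5-C8 came out 0.07 Å too long, which counts as a hit. The same structure has N9-C3 measuring 2.09 Å. The forecast of 2.16 Å for N9-C3 came out 0.07 Å too long, which counts as a hit. The closed ring then has N5-C8 measuring 1.37 Å at the product end of the path and N9-C3 measuring 1.36 Å.

One definition is needed for the electronic numbers: by bond order is meant the Wiberg bond order in the IAO basis, by charge the IAO charge, at B3LYP-D3(BJ)/def2-SVP. How much charge has crossed between the partners? The answer is short: partner A has taken up 0.03 e of charge at the transition state, and partner B has given up 0.03 e of charge at the transition state. Atom by atom, the azide end pairs N5 with a charge of -0.26 e at the reactant end of the path with N5 with a charge of -0.20 e at the transition state. Its terminal nitrogen pairs N9 with a charge of -0.16 e at the reactant end of the path with N9 with a charge of -0.13 e at the transition state. On the alkyne, the pairs are C8 with a charge of -0.02 e at the reactant end of the path with C8 with a charge of 0.01 e at the transition state, and C3 with a charge of -0.23 e at the reactant end of the path with C3 with a charge of -0.21 e at the transition state.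

The last question is how far the bonding has come at the saddle point. The structure there has a bond order of 0.25 for N5-C8 and a bond order of 0.34 for N9-C3. In the two partners' own frameworks there are a bond order of 2.12 for N2-N9 and a bond order of 2.52 for C8-C3. N5-C8 stands at 20% of its change in bond order, and N9-C3 stands at 25% of its change in bond order. On average the two forming bonds stand at 23% of their change in bond order, and the calculation has a synchronicity of 0.88 at the transition state. The blind forecast that the transition state would be central does not hold: the transition state is early.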